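Groups on the reacting atoms first, straight off the drawing: `C[Si:8](C)(C)[O:4]/[CH:9]=[CH:2]\[C:3](C1OCCO1)=[O:7]>>C[Si:8](C)(C)[O:7]/[C:3](C1OCCO1)=[CH:2]\[CH:9]=[O:4]`. The step drawn here, read from left to right, is a 1,5-shift of a silyl group between the two oxygens of a silyl enol ether of a 1,3-dicarbonyl compound. In the reactant, silicon Si8 carries three methyl groups and sits on O4. O4 is bonded to C9, which carries one hydrogen and is double-bonded to C2, and C2 also carries one hydrogen. The double bond is drawn with O4 and C3 cis. C3 is a ketone carbon: O7 is its carbonyl oxygen, C2 is one neighbour, and the other neighbour is the carbon of a dioxolane ring flanked by both ring oxygens. That ring has five members, three carbons and two oxygens. Si8 passes from O4 to O7: O7-Si8 forms and O4-Si8 breaks. C3-C2 rises to a double bond and C9-O4 rises to a double bond, while O7-C3 drops to a single bond and C2-C9 drops to a single bond. The product is a silyl enol ether at O7, drawn with O7 and C9 cis across C3-C2, and C9 is now an aldehyde carbon with O4 as its oxygen. Nothing was optimised in a solvent model: the gas-phase geometries are kept, and the energy in such a model is computed on them as they are; the level is B3LYP-D3(BJ)/def2-SVP throughout, and the kind of energy is electronic; every barrier is taken from the reactant at its lowest located minimum. The barrier of this step is 13.0 kcal/mol in a conductor-like polarizable continuum model of acetonitrile, 12.6 kcal/mol in the SMD (solvation model based on density) continuum model of acetonitrile, and the shift is -0.4 kcal/mol. With 171 steps of this class counted, the shifts centre on a median of -0.2 kcal/mol, with eight of ten inside -0.3 kcal/mol to -0.2 kcal/mol; this step, itself counted, lies below that span. Should a further step of the class come up, the estimate of the barrier in the SMD model of acetonitrile is the value in the conductor-like model of acetonitrile less 0.2 kcal/mol; the margin that goes with the estimate is 0.1 kcal/mol (so far does the span reach from its median); the margin takes up the spread of the shift: how near a continuum model comes to a real solvent is another matter. Worked through for this step, 13.0 kcal/mol less 0.2 kcal/mol equals 12.8 kcal/mol; computed in the SMD model of acetonitrile, the barrier is 12.6 kcal/mol, a distance of 0.2 kcal/mol, outside the margin; the barrier in the conductor-like model of acetonitrile, left as it is, lies 0.4 kcal/mol from the value computed in the SMD model of acetonitrile.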